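What changes at sulfur and silicon in this step, and what sits on those two atoms at each end?

Start with the groups on the reacting atoms in the reaction as drawn: `CC(C)C1([S@H+:8][Si-:5](C)C)CC1>>CC(C)C1([S:8][SiH:5](C)C)CC1`.

The step drawn here, read from left to right, is a shift of a hydrogen from sulfur to silicon in the Lewis adduct of a silylene with a single thiol molecule, the second half of the insertion into the S-H bond, computed in the gas phase.

In the reactant, `CC(C)C1([SH+:8][Si-:5](C)C)CC1`, S8 has three partners: H8, Si5 and a carbon of a three-membered ring. That ring carbon also bears an isopropyl group, and its two remaining ring bonds lead to the two methylene carbons. S8 is drawn with a formal positive charge. Si5 carries two methyl groups and its bond to S8, holds no hydrogen, and is drawn with a formal negative charge. In the product, `CC(C)C1([S:8][SiH:5](C)C)CC1`, S8 has two partners, the ring carbon and Si5. Si5 has four partners: its two methyl groups, S8 and the former H8. Neither atom carries a formal charge in this structure. The atom that changes partner is H8, which passes from S8 to the neighbouring Si5: S8-H8 breaks and Si5-H8 forms in the same step.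

The level is B3LYP-D3(BJ)/def2-SVP throughout, and the kind of energy is electronic; the structures are the gas-phase ones throughout, and a solvent model is laid on them in single-point calculations; a barrier is counted from the reactant at its lowest located minimum.

This step's barrier stands at 11.1 kcal/mol in the gas phase and at 12.4 kcal/mol in a conductor-like polarizable continuum model of toluene, and the shift is +1.3 kcal/mol.

Across the 141 steps counted in this class, eight of ten shifts lie from +1.5 kcal/mol to +2.4 kcal/mol, around a median of +2.0 kcal/mol; this step, itself counted, lies below that span.

For a further step that belongs to this class, the estimate of the barrier in the conductor-like model of toluene is the value in the gas phase plus 2.0 kcal/mol; the margin that goes with the estimate is 0.5 kcal/mol, the farthest that the span runs from its median; the margin tells how well the one medium's barrier can stand in for the other's, nothing on the continuum model's accuracy.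

Carried out on this step, the rule gives 11.1 kcal/mol plus 2.0 kcal/mol, that is 13.1 kcal/mol; the calculation in the conductor-like model of toluene gives 12.4 kcal/mol, a distance of 0.7 kcal/mol, outside the margin; had nothing been added, 1.3 kcal/mol would lie between the two.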